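`[CH:4]#[N+:5][NH-:3].C/[CH:6]=[CH:9]/CO>>C[C@H:6]1[CH:4]=[N:5][NH:3][C@@H:9]1CO`

`[CH:4]#[N+:5][NH-:3].C/[CH:6]=[CH:9]/C>>C[C@@H:6]1[CH:4]=[N:5][NH:3][C@H:9]1C`

Taken from left to right as drawn, each of the two reactions is a 1,3-dipolar cycloaddition of a nitrile imine to an alkene.

Both reactions have the same nitrile imine on the left-hand side, with C4 triple-bonded to N5 and N5 bonded to N3, which carries a hydrogen; N5 bears a formal positive charge and N3 a formal negative one. Its partner in both is an alkene with the double bond C6-C9 and a methyl group on C6. Each right-hand side is one molecule, a five-membered ring of C4, N5, N3, C9 and C6. Two new bonds form there, C4-C6 and N3-C9, and both formal charges are gone. C6-C9 drops to a single bond, and C4-N5, triple on the left, is a double bond on the right. The one group that is changed stands on C9: a hydroxymethyl group in the hydroxymethyl member, a methyl group in the methyl member. On both sides it sits directly on C9, an atom whose bonds change; the oxygen of the hydroxymethyl member is bonded to the group's carbon, not to C9.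

Which member has the lower, that is the more negative, reaction energy is said only for differences above 1.0 kcal/mol; one definition serves both members: right-hand side less left-hand side, taken between the separate, relaxed molecules of the two sides; reactants and products keep the structures optimised at B3LYP-D3(BJ)/def2-SVP, where their harmonic frequencies are computed as well; the reaction energies compared come from the single level B3LYP-D3(BJ)/def2-SVP, for the gas phase; in the zero-point-corrected energy each molecule's electronic energy is raised by the zero-point energy of its harmonic vibrations. In electronic energy, -66.2 kcal/mol is computed as the reaction energy of the hydroxymethyl member, -62.3 kcal/mol as that of the methyl member; the hydroxymethyl member's reaction energy is the lower of the two, by 3.9 kcal/mol. In the zero-point-corrected energy the hydroxymethyl member shows a reaction energy of -59.6 kcal/mol, the methyl member one of -55.9 kcal/mol; the hydroxymethyl member's reaction energy is the lower of the two, by 3.7 kcal/mol. Run the methyl member's reaction forwards and the hydroxymethyl member's backwards, on paper: the energy of that exchange is the methyl member's reaction energy less the hydroxymethyl member's. As the kind of energy changes, the hydroxymethyl member's reaction energy shifts by +6.6 kcal/mol, the methyl member's by +6.4 kcal/mol; with its sign, the difference is +3.9 kcal/mol before and +3.7 kcal/mol after the change, 0.2 kcal/mol apart. The count for this class covers 178 pairs built from 213 reactions: one reaction energy shifts by 5.2 kcal/mol and a pair's difference by 0.3 kcal/mol (median sizes); in eight pairs out of ten the difference changes by 0.5 kcal/mol at most; a lower member is named in electronic energy in 123 pairs; in the zero-point-corrected energy that member stays lower in 117, gives way in none, and the call is too close in 6; the pairs counted for the class include this pair. Looking ahead to the next pair of this class, the difference in electronic energy is kept as the estimate in the zero-point-corrected energy, with 0.5 kcal/mol either way covering eight cases out of ten; the ranking is kept in 117 of 123 ranked pairs; a difference changes by 0.3 kcal/mol in the median, a reaction energy on its own shifts by 5.2 kcal/mol: at least twice as much; what is measured is the change of the kind of energy, not the error of the harmonic treatment. Held against that rule, this pair's difference changes by 0.2 kcal/mol, within the rule's 0.5 kcal/mol; and the hydroxymethyl member keeps the lower reaction energy from electronic energy to the zero-point-corrected energy.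

How often such an estimate holds was counted on some computed cases of the class; for further cases it may hold less often.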